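`N#CC[CH2:5][C:9]Cl`

Same in both reactions: a carbon C5 joined to a carbon C9 that carries a chlorine, with H5 sitting on C5. Drawn for the cyanomethyl member: `N#CC[CH2:5][C:9]Cl>>N#CC/[CH:5]=[CH:9]\Cl`. Drawn for the dimethoxymethyl member: `COC(OC)[CH2:5][C:9]Cl>>COC(OC)/[CH:5]=[CH:9]\Cl`. Reading across the arrow in either one, H5 moves from C5 to C9: H5-C9 forms, H5-C5 breaks, and C5-C9 rises to a double bond. The chlorine stays on C9 throughout.

The one change is the group on C5: cyanomethyl in one reaction, dimethoxymethyl in the other. Note where it stands: directly on an atom that gives up a bond, the carbon H5 leaves, and next to C9, the carbon H5 arrives at. The group itself takes no part in the drawn bond changes.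

Questions to keep in mind. Does swapping this group move the barrier, and in which direction? What does the saddle point look like in each member? What about the charges on the three reacting atoms? Where does each reaction end up?

The barrier comes up now. Convention for all energies in these notes: unless something else is named, barriers are counted from the reactant at its lowest located minimum and given in electronic energy, in the gas phase, at ωB97M-V/def2-TZVP//B3LYP-D3(BJ)/def2-SVP. For this pair, from the dimethoxymethyl member to the cyanomethyl member the barrier in electronic energy above the reactant at its lowest located minimum at ωB97M-V/def2-TZVP//B3LYP-D3(BJ)/def2-SVP in the gas phase goes down by 1.1 kcal/mol, from 11.5 kcal/mol to 10.4 kcal/mol.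

Now the transition states, one member beside the other. For anything on bonds and charges, the bond orders are of Wiberg's kind, in the IAO basis and the charges are IAO charges, at B3LYP-D3(BJ)/def2-SVP.

The group stands on C5. The bond to look at is H5-C5, the one the hydrogen is leaving, and then H5-C9, the one it is heading for. H5-C9 at the transition state of the dimethoxymethyl member, 1.33 Å, and H5-C5, 1.30 Å, are about the same. Turning to the other group, H5-C9 at the transition state of the cyanomethyl member, 1.35 Å, is longer than H5-C5, 1.29 Å. Across the pair, the two members are about the same in the H5-C9 distance, the H5-C5 distance, the charge on H5, the charge on C5 and the charge on C9, all at the transition state.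

As for where the saddle point sits along the path, the transition state is central in both members.

Where does the step end? Both reactions finish at the product drawn on the right of the arrow, and the reaction energy in electronic energy between the reactant and the product, each at its lowest located minimum at ωB97M-V/def2-TZVP//B3LYP-D3(BJ)/def2-SVP in the gas phase for the dimethoxymethyl member, -57.4 kcal/mol, and that for the cyanomethyl member, -58.1 kcal/mol, are about the same.

Last item, the pair of barriers again: the barrier in electronic energy above the reactant at its lowest located minimum at B3LYP-D3(BJ)/def2-SVP in the gas phase for the cyanomethyl member, 10.5 kcal/mol, is lower than that for the dimethoxymethyl member, 11.8 kcal/mol.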